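`F[C:7]F.C[C:3](C)=[CH:1]c1ccoc1>>C[C:3]1(C)[C:7](F)(F)[C@H:1]1c1ccoc1`

`F[C:7]F.C[C:3](C)=[CH:1]C1CCCC1>>C[C:3]1(C)[C:7](F)(F)[C@H:1]1C1CCCC1`

Each of the two reactions drawn here, read from left to right, is an addition of a singlet carbene to an alkene (cyclopropanation).

Both the 3-furyl member and the cyclopentyl member start from difluorocarbene, whose carbon C7 carries two fluorine atoms and has no other bonds. The alkene partner is built alike in each member: C3 bears two methyl groups and is double-bonded to C1, which bears one hydrogen and the group that varies. The bond changes as drawn are shared by the two members: C7-C3 forms, C7-C1 forms, and C3-C1 drops to a single bond. No bond breaks in either drawing. The one group that is changed stands on C1, directly on an atom that gains a bond. In the 3-furyl member, this group is a furan ring, a five-membered aromatic ring of four carbons and one oxygen, attached through a ring carbon that has no bond to the oxygen. In the cyclopentyl member, it is a saturated ring of five carbons, attached through one of them. Each product contains a cyclopropane, a three-membered carbon ring. In that ring, C7 carries both fluorine atoms, C3 carries both methyl groups, and C1 carries the hydrogen and the varied group.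

Two barriers that lie 1.0 kcal/mol or less apart count as too close to call; every barrier below is an electronic energy in the gas phase; the two barriers have the same kind of zero: the separated molecules; one set of geometries, from B3LYP-D3(BJ)/def2-SVP, serves both levels. The 3-furyl member comes to a barrier of 4.3 kcal/mol at M06-2X/def2-TZVP, the cyclopentyl member to one of 2.3 kcal/mol: the two lie 2.0 kcal/mol apart, and the cyclopentyl member has the lower barrier. The 3-furyl member's barrier stands at 6.6 kcal/mol and the cyclopentyl member's at 4.6 kcal/mol at ωB97M-V/def2-TZVP; the gap is 2.0 kcal/mol, and the lower barrier is the cyclopentyl member's. Set against M06-2X/def2-TZVP, ωB97M-V/def2-TZVP moves the 3-furyl member's barrier by +2.3 kcal/mol and the cyclopentyl member's by +2.3 kcal/mol: taken as the cyclopentyl member's barrier less the 3-furyl member's, the gap is -2.0 kcal/mol before the change and after, the same to the tenth. Taking the counted pairs of the class together, 104 pairs of 75 reactions, by size, the median move is 2.3 kcal/mol for a barrier and 0.1 kcal/mol for a gap, and eight gaps of ten move by 0.2 kcal/mol or less; counted over the 74 pairs whose gap is called at M06-2X/def2-TZVP: the same order at ωB97M-V/def2-TZVP in 69, the other order in none, too close to call in 5; the count takes in this pair too. Turning to a further pair of the class, the gap at M06-2X/def2-TZVP carries over to ωB97M-V/def2-TZVP as it is, within 0.2 kcal/mol in eight cases of ten; against a gap's 0.1 kcal/mol, a barrier's own median move is 2.3 kcal/mol: twice as much or more; the 0.2 kcal/mol comes from the spread of the gaps' moves and says nothing of the error of either level. Worked on this pair: a move of 0.0 kcal/mol, within the allowance of 0.2 kcal/mol; the order of the two holds, with the cyclopentyl member the lower at M06-2X/def2-TZVP as at ωB97M-V/def2-TZVP.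

How often such an estimate holds was counted on some computed cases of the class; for further cases it may hold less often.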